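A: Read the groups off `O(C)c1cc(-c2c3c([c:8]([O-:3])c(cc3)OC)[nH]c(=O)c2)cc(SC)c1OC.[CH3:6][Cl:1]>>COc1c(SC)cc(cc1OC)-c1c2c([c:8]([O:3][CH3:6])c(OC)cc2)[nH]c(=O)c1.[Cl-:1]`. O3 carries the negative charge and sits on C8, a ring carbon flanked by the carbon bearing a methoxy group and by the ring-fusion carbon that holds the ring nitrogen. C6 carries three hydrogens and Cl1. The aryl substituent elsewhere on the fused rings carries two methoxy groups and a methylthio group, none of them next to a reacting atom.

B: What has to change between the two sides?

A: The bond O3-C6 forms and C6-Cl1 breaks. As drawn, the step is a halide displacement at carbon by an aryloxide.

B: How high does the barrier lie, in which kind of energy, and counted from where?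

A: To fix terms, barriers start from the separate molecules, in gas-phase electronic energy, if nothing else is said. Both geometries and energies come from OrbMol v2, which is a neural network potential. The calculation gives this step a barrier of 7.7 kcal/mol, in electronic energy, above the separated molecules. The path started from one initial conformer.

B: That is the bare electronic energy. What does the free energy here contain?

A: The treatment of low modes after Grimme gives each vibration an entropy between that of a harmonic oscillator and that of a free rotor, closer to the rotor the softer the vibration, while zero-point energy and enthalpy stay harmonic. With that treatment this step has a barrier of 19.3 kcal/mol, in free energy (low modes treated after Grimme, 298 K, 1 atm), above the isolated molecules. Put as a shift, in free energy, the barrier counted from the separate molecules lies 11.6 kcal/mol higher than in electronic energy.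

B: Is there a second zero for the count?

A: Yes, for two partners there is. Electronic energy then gives a barrier of 17.3 kcal/mol, in electronic energy, above the complex of the two partners. Set side by side, counting from the complex of both partners instead of the separated molecules adds 9.6 kcal/mol to the electronic barrier. Free energy on that same zero gives a barrier of 18.7 kcal/mol, in free energy, above the complex of both partners. The potential stands in for ωB97M-V with def2-TZVPD.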